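In `COC(=O)C[S:2][O:3][CH2:6][C:7]#[C:1]C(=O)OC>>COC(=O)C[S@:2]([C:1](C(=O)OC)=[C:7]=[CH2:6])=[O:3]`, a methyl ester group stands directly on C1, one end of the alkyne, and a methylene carrying a second methyl ester group stands on S2. As drawn, from left to right, this step is a [2,3]-sigmatropic rearrangement of a propargylic sulfenate to an allenyl sulfoxide.

What links S2 to C1 in the reactant? Read from S2, the chain runs through O3 to the methylene C6, then to C7 and along the triple bond to C1. S2 is a divalent sulfur, bonded to O3 and to the ester-bearing methylene. O3 is bonded to S2 and C6. C6 bears two hydrogens, and C7 carries nothing beyond its bonds to C6 and C1.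

Which bonds change? C1-S2 forms, joining the two ends of that chain, and C6-O3 breaks. O3-S2 rises to a double bond, and C7-C6 rises to a double bond. C1-C7, a triple bond in the reactant, is drawn as a double bond in the product. The ester groups and the methylene on S2 keep their bonds.

What shape do the reacting atoms take at the transition state? They form a ring of five atoms: the chain from S2 to C1, closed by the forming C1-S2 bond.

What is new in the product? S2 now bears a doubly bonded O3, C1 and the ester-bearing methylene, and it is drawn with a defined configuration. C1 bears S2 and its methyl ester group, and it stands at one end of an allene whose other end is the terminal methylene C6.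

Barriers from the reactant at its lowest located minimum, in electronic energy, in the gas phase, on geometries optimised at B3LYP-D3(BJ)/def2-SVP. 15.8 kcal/mol at B3LYP-D3(BJ)/def2-SVP, 11.8 kcal/mol at B3LYP-D3(BJ)/def2-TZVP: this step's barrier moves by -4.0 kcal/mol between the two. Eight of ten of the 66 steps of its class computed alike show a move between -6.0 kcal/mol and -4.3 kcal/mol, with a median of -5.2 kcal/mol: this step lies over the upper end of that span. For a next step of this class computed alike: add the class's median to the barrier at B3LYP-D3(BJ)/def2-SVP and allow for 0.9 kcal/mol: in eight of ten or more of these steps the sum lay that near the barrier at B3LYP-D3(BJ)/def2-TZVP. For this step the sum did not come within the allowance: 10.6 kcal/mol, 1.2 kcal/mol from its barrier at B3LYP-D3(BJ)/def2-TZVP; with nothing added the two barriers lie 4.0 kcal/mol apart; this step is itself among the 66 steps counted.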